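In this case the drawing already says a good deal about the groups on the reacting atoms. The reaction as drawn is `C/[CH:10]=[CH:5]/C(F)(F)F.FC(F)(F)[C:8](=[O:4])[O:9][OH:6]>>C[C@H:10]1[C@H:5](C(F)(F)F)[O:6]1.FC(F)(F)[C:8]([OH:4])=[O:9]`. In the alkene, C10 carries a methyl group and C5 a trifluoromethyl group, each of the two carbons has one hydrogen, and the two groups stand trans across the double bond C10-C5. The two ends of that double bond therefore differ as drawn, one bearing a plain alkyl group and the other a fluorinated one. In the other reactant, a peroxy acid, a second trifluoromethyl group sits on the carbonyl carbon C8. C8 bears the doubly bonded O4 and the singly bonded O9, O9 is joined to O6, and O6 carries the hydrogen H6.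

Setting the two sides of the arrow against each other shows what must happen in this one step. The products are the epoxide `C[C@@H:10]1[O:6][C@H:5]1C(F)(F)F` and trifluoroacetic acid `[O:9]=[C:8]([OH:4])C(F)(F)F`. O6 is the atom handed over: it ends up bonded to both C10 and C5, and these three atoms make up the three-membered ring of the epoxide. Three bonds form, namely C10-O6, C5-O6 and H6-O4. Two bonds break, namely O6-H6 and O6-O9. C10-C5 drops to a single bond, and so does C8-O4, while O9-C8 rises to a double bond. The oxygen that was the carbonyl oxygen of the peroxy acid is thus the hydroxyl oxygen of the acid formed, and the oxygen that was bound to O6 is its new carbonyl oxygen. Both trifluoromethyl groups and the methyl group come through the step untouched.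

How high is the barrier to this oxygen transfer? No structure was relaxed in a solvent: each number there rests on single points at the gas-phase geometries and is set against the gas phase; energies are electronic, at B3LYP-D3(BJ)/def2-SVP, the barrier counted from the complex of the two partners; 0.5 kcal/mol or less counts as about the same. For the transfer of O6 to the alkene the calculation finds a barrier of 17.3 kcal/mol in the gas phase. The conductor-like model lowers the barrier by 4.5 kcal/mol in acetonitrile and lowers it by 2.3 kcal/mol in toluene. SMD lowers the barrier by 4.6 kcal/mol in acetonitrile and lowers it by 2.2 kcal/mol in toluene. The conductor-like model and SMD lie within 0.5 kcal/mol of each other in the barrier, for each solvent. By charge is meant the IAO charge. The named atoms, as drawn, are C10 and C5 of the alkene and C8, O4, O9, O6 and H6 of the peroxy acid, and the bonds that change at them are C10-O6, C5-O6, H6-O4, O6-H6, O6-O9, O9-C8, C10-C5 and C8-O4. The named atoms bear 0.11 e more charge, whatever its sign, at the transition state than at the reactant end of the path. Take 100 steps computed alike whose named atoms bear over 0.10 e more charge, signs aside, at the transition state: acetonitrile in the conductor-like model lowers the barrier in 62 of them, leaves it about the same in 21 and raises it in 17; this step is among the 62 with the lower barrier; in SMD acetonitrile lowers this step's barrier.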